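`c1cc(-c2c[c:6]([O:7][CH2:8][CH:3]=[CH2:10])[cH:5][cH:4][cH:2]2)co1`

C5-C10 has to be made and O7-C8 has to be broken in `c1cc(-c2c[c:6]([O:7][CH2:8][CH:3]=[CH2:10])[cH:5][cH:4][cH:2]2)co1>>C1=C(c2ccoc2)[CH:2]=[CH:4][C@H:5]([CH2:10][CH:3]=[CH2:8])[C:6]1=[O:7]`. As drawn, from left to right, this step is a Claisen-type [3,3]-sigmatropic rearrangement of an allyl vinyl or allyl aryl ether, sulfide or amine.

The reactant holds two rings joined by a single bond, a benzene ring and a furan ring. The furan ring sits on the ring carbon next to C2, and no bond of it changes in the drawing. On the benzene ring C6 carries O7, and C5 is the neighbouring carbon with its hydrogen. O7 leads on to the methylene carbon C8, then to C3, and C3 is double-bonded to the terminal carbon C10.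

The three-carbon chain changes its point of attachment: in the product it hangs on C5 through C10, and C8 is the terminal carbon of its double bond. Around the two drawn changes, others have to happen. C6-O7 rises to a double bond, the carbonyl of a ketone. C8-C3 rises to a double bond and C3-C10 drops to a single bond. In the ring, C5-C6 and C5-C4 drop to single bonds and C4-C2 rises to a double bond. C5 ends up with four single bonds, one of them to hydrogen.

Two conventions come in here. The setting, unless another is named: electronic energy, B3LYP-D3(BJ)/def2-SVP, the gas phase, with a barrier measured from the minimum at the reactant end of the path. Bond orders are Wiberg bond orders in the IAO basis and charges are IAO charges.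

Where does the transition state lie? The transition state lies at 54% of the stretch of the path in which the bonds change. Look at C5-C10 and O7-C8 there: at 54% of the stretch of the path in which the bonds change, the electronic energy at B3LYP-D3(BJ)/def2-SVP in the gas phase is 37.5 kcal/mol above the minimum at the reactant end of the path, with C5-C10 at 2.27 Å (bond order 0.34), O7-C8 at 2.19 Å (0.26).

At the transition state C5, C6, O7, C8, C3 and C10 form a ring of six atoms, lying roughly as in the boat form of cyclohexane. How high is the step? The path has a barrier that comes to 37.5 kcal/mol above the minimum at the reactant end of the path, in electronic energy at B3LYP-D3(BJ)/def2-SVP in the gas phase. Next to it stands a barrier that comes to 44.5 kcal/mol above the minimum at the reactant end of the path, in electronic energy at ωB97M-V/def2-TZVP//B3LYP-D3(BJ)/def2-SVP in the gas phase.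

How far have the two bonds come in bond order at that point? At the transition state the two forming and breaking bonds stand, on average, at 55% of their change in bond order; under 40% counts as early and over 60% as late, so it is central; the per cent of the stretch measures something else, the place on the way.

Do C5-C10 and O7-C8 change together, or one after the other? Along the path O7-C8 changes before C5-C10. O7-C8 reaches half of its change at 37% of the stretch of the path in which the bonds change, and C5-C10 reaches half of its change at 64% of that stretch. The path runs in one stage.

The same two bonds, C5-C10 and O7-C8, come up once more: at 96% of the stretch of the path in which the bonds change, the electronic energy at B3LYP-D3(BJ)/def2-SVP in the gas phase is 23.8 kcal/mol above the minimum at the reactant end of the path, with C5-C10 at 1.71 Å (bond order 0.85), O7-C8 at 2.52 Å (0.03). From the point at 96% of that stretch the energy has 13.1 kcal/mol yet to fall to the minimum at the product end of the path. The step has a reaction energy of 10.7 kcal/mol between the minima at the two ends of the path, in electronic energy at B3LYP-D3(BJ)/def2-SVP in the gas phase.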